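`C1CCC([C:4](/[CH:1]=[CH:2]\[CH:6]=[CH2:5])=[CH2:7])C1>>C1CCC([C:4]2=[CH:1][CH:2]=[CH:6][CH2:5][CH2:7]2)C1`

`OC[C:4](/[CH:1]=[CH:2]\[CH:6]=[CH2:5])=[CH2:7]>>OC[C:4]1=[CH:1][CH:2]=[CH:6][CH2:5][CH2:7]1`

Taken from left to right as drawn, each of the two reactions is a 6 pi electrocyclic ring closure.

Same skeleton in the cyclopentyl member and the hydroxymethyl member: six carbons in an open chain, running C7, C4, C1, C2, C6, C5, with C5 and C7 as the two methylene ends. On the left-hand side of each reaction, double bonds join C7 to C4, C1 to C2 and C6 to C5, and these six carbons form no ring. On the right-hand side of each, the same six carbons make up a six-membered ring.

New on the right: C5-C7 forms, and that closes the ring. C1-C4 rises to a double bond, and so does C6-C2. Gone from the left: the double bond in C4-C7, which drops to a single bond, and likewise in C2-C1 and C5-C6.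

The one group changed stands on C4, on both sides of both reactions. In the cyclopentyl member it is a five-membered carbon ring, attached through one of its ring carbons. In the hydroxymethyl member it is a single carbon carrying a hydroxyl oxygen. C4 is itself an atom whose bonds change, so the group stands directly on such an atom, and C7, one end of the new bond, is the neighbour of C4.

Reaction energies are ranked with their signs, the more negative being the lower, and not ranked at 1.0 kcal/mol or less apart; gas phase and electronic energy are common to the four reaction energies; a reaction energy is, for both members, the difference between the reactant and the product, each at its lowest located minimum, left-hand side subtracted from right-hand side; structures are not part of the comparison: reactants and products are those optimised at B3LYP-D3(BJ)/def2-SVP for both levels.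

Taken at B3LYP-D3(BJ)/def2-SVP, the reaction energy is -21.2 kcal/mol in the cyclopentyl member's case and -20.1 kcal/mol in the hydroxymethyl member's; the cyclopentyl member's reaction energy is the lower of the two, by 1.1 kcal/mol.

The cyclopentyl member's reaction energy at ωB97M-V/def2-TZVP amounts to -22.5 kcal/mol, the hydroxymethyl member's to -23.1 kcal/mol, 0.6 kcal/mol from each other: no lower member is named.

The hydroxymethyl member's reaction energy less the cyclopentyl member's equals the energy of an exchange on paper, in which the hydroxymethyl member's reaction runs forwards and the cyclopentyl member's backwards.

Between B3LYP-D3(BJ)/def2-SVP and ωB97M-V/def2-TZVP the shifts in reaction energy are -1.3 kcal/mol for the cyclopentyl member, -3.0 kcal/mol for the hydroxymethyl member; that takes the difference from +1.1 kcal/mol to -0.6 kcal/mol: a change of 1.7 kcal/mol.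

In this class, where 146 pairs of 97 reactions are counted, 0.6 kcal/mol is the median size of a difference's change, 2.6 kcal/mol that of a reaction energy's shift; in eight pairs out of ten the change is 1.9 kcal/mol or less; a lower member can be named at B3LYP-D3(BJ)/def2-SVP in 101 pairs: at ωB97M-V/def2-TZVP the same member is lower in 58, the other in none, and the call is too close in 43; the pairs counted for the class include this pair.

For one more pair from the class, the difference at B3LYP-D3(BJ)/def2-SVP is kept as the estimate at ωB97M-V/def2-TZVP, with 1.9 kcal/mol either way covering eight cases out of ten; of the 101 ranked pairs the ranking survives in 58; single reaction energies are shifted at least twice as much, 2.6 kcal/mol against 0.6 kcal/mol in the median; the counts compare one setting with the other and give no verdict on either level.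

This pair: a change of 1.7 kcal/mol in the difference, within the 1.9 kcal/mol that covers eight pairs in ten; the cyclopentyl member lies lower at B3LYP-D3(BJ)/def2-SVP, while at ωB97M-V/def2-TZVP no lower member can be named.

How often such an estimate holds was counted on some computed cases of the class; for further cases it may hold less often.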